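Notes to self on a hydrogen shift from carbon to nitrogen. The reactant is `N#C[C@H]1C[C@H]2CN21`, with labels `N#C[C@H:2]1C[C@H]2C[N:8]21`. Reading the drawing: a bicyclic skeleton in which a three-membered ring and a four-membered ring are fused along one bond between the bridgehead carbon and the nitrogen N8. N8 is bonded to three carbons and carries no hydrogen. One of these carbons is C2, which bears the cyano group and the hydrogen H2. C2 and N8 are direct neighbours.

The product is `N#C[C-]1C[C@H]2C[NH+]12`, with labels `N#C[C-:2]1C[C@H]2C[NH+:8]21`. The skeleton is drawn unchanged and the cyano group is still on C2. What differs is where H2 sits: C2-H2 breaks and N8-H2 forms. In the drawing C2 ends with a formal negative charge and N8 with a formal positive one, on adjacent atoms. Two bonds change, one molecule, nothing else is touched.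

C2 and N8 are bonded to one another in the drawing. H2 hops between neighbours. The reacting atoms C2, H2 and N8 form a ring of three atoms at the transition state.

How high is the climb? Convention for my energies: barriers are counted from the minimum at the reactant end of the path; unless something else is named they are given in electronic energy, in the gas phase, at ωB97M-V/def2-TZVP//B3LYP-D3(BJ)/def2-SVP. For this hop the calculation finds a barrier of 77.8 kcal/mol in electronic energy above the minimum at the reactant end of the path at ωB97M-V/def2-TZVP//B3LYP-D3(BJ)/def2-SVP in the gas phase. Where does the path end? The charge-separated product comes with a reaction energy of 42.2 kcal/mol in electronic energy between the minima at the two ends of the path at ωB97M-V/def2-TZVP//B3LYP-D3(BJ)/def2-SVP in the gas phase. As for position along the path, the transition state is late.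

What could I have said about the barrier with only a set of related reactions at hand? What counts as related here?

The members of the class share this much: N8-H2 forms, and C2-H2 breaks, from one reactant molecule, in the data set of Grambow, Pattanaik and Green, computed anew at B3LYP-D3(BJ)/def2-SVP. Nothing else is shared by rule. The numbers of the class are counted over 52 of the reactions of this class from the data set of Grambow, Pattanaik and Green that we have computed anew, drawn by lot, each with a path of our own that joins its two ends.

The anchor is a median barrier of the class of 75.6 kcal/mol in electronic energy above the minimum at the reactant end of the path. Toward the bottom of the spread stands a 10th-percentile barrier of the class of 66.1 kcal/mol. Applied to my case, the class card's estimate of 75.5 kcal/mol for the barrier in electronic energy above the minimum at the reactant end of the path at ωB97M-V/def2-TZVP//B3LYP-D3(BJ)/def2-SVP in the gas phase, made without this reaction, came out 2.3 kcal/mol too low. How much trust does such a number earn across the set? The check by leaving out gives a mean absolute error of 7.1 kcal/mol for the card's own estimate of the barrier in electronic energy (the median of the other members), each member left out in turn. Counted another way, for 25% of the members the left-out estimate lies within two kcal/mol of the calculated barrier.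

Now the lengths. Where do the two bonds stand at the saddle points of the set? For the breaking bond the spread runs between a 10th-percentile C2-H2 length of 1.35 Å at the transition states of the class and a 90th-percentile C2-H2 length of 1.60 Å. For the forming bond I have one end only, a 90th-percentile N8-H2 length of 1.27 Å. My own optimised saddle point has N8-H2 at 1.13 Å and C2-H2 at 1.49 Å at the transition state. For the forming bond, the class card's estimate of 1.19 Å for N8-H2 at the transition state, made without this reaction, came out 0.06 Å too long. For the breaking bond, the class card's estimate of 1.39 Å for C2-H2 at the transition state, made without this reaction, came out 0.10 Å too short.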